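Which bonds have to be broken and made in `CC(C)C[C:9]1=[CH:2][CH2:3][O:5][S@:8](=O)[CH2:4]1>>CC(C)C[C:9]([CH:2]=[CH2:3])=[CH2:4].O=[S:8]=[O:5]`, and what barrier does this step have? As drawn, from left to right, this step is a retro-hetero-Diels-Alder loss of sulfur dioxide from a sultine to a diene.

Two bonds have to break: C4-S8 and C3-O5. No bond forms between atoms that are apart in the reactant; every other change is a change of order between neighbours. C4-C9 rises to a double bond, C2-C3 rises to a double bond, O5-S8 rises to a double bond, and C9-C2 drops to a single bond.

The reactant `CC(C)C[C:9]1=[CH:2][CH2:3][O:5][S@:8](=O)[CH2:4]1` is a six-membered ring, and going round it one meets C9, C2, C3, O5, S8 and C4, with C4 closing back onto C9. All six ring atoms are reacting atoms. C9 carries the isobutyl group, and no bond of that group changes. C9-C2 is the one carbon-carbon double bond of the ring, and C2 bears one hydrogen. C3 is a methylene carbon between C2 and O5, and C4 is a methylene carbon between S8 and C9. O5 is the ring oxygen, singly bonded to C3 and to S8. S8 is a stereocentre: it bears O5, C4 and a further oxygen outside the ring, drawn doubly bonded, and this last oxygen has no bond on the list of changes.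

The step gives two molecules, the diene `[CH2:3]=[CH:2][C:9](=[CH2:4])CC(C)C` and sulfur dioxide `O=[S:8]=[O:5]`. The ring is gone, C3 and C4 are now terminal methylene ends of the diene, and S8 bears two doubly bonded oxygen atoms, O5 among them.

Barriers from the reactant at its lowest located minimum, in electronic energy, in the gas phase, on geometries optimised at B3LYP-D3(BJ)/def2-SVP. 21.7 kcal/mol at B3LYP-D3(BJ)/def2-SVP, 15.5 kcal/mol at B3LYP-D3(BJ)/def2-TZVP: this step's barrier moves by -6.2 kcal/mol between the two. Eight of ten of the 96 steps of its class computed alike show a move between -5.3 kcal/mol and -3.3 kcal/mol, with a median of -4.7 kcal/mol: this step lies under the lower end of that span. A next step of this class computed alike: its barrier at B3LYP-D3(BJ)/def2-SVP plus the class's median, give or take 1.4 kcal/mol, is what to expect at B3LYP-D3(BJ)/def2-TZVP: it held in eight of ten or more of these steps. This step's own sum, 17.0 kcal/mol, misses its barrier at B3LYP-D3(BJ)/def2-TZVP by 1.5 kcal/mol: more than the allowance; without the median added the miss is 6.2 kcal/mol; this step is itself among the 96 steps counted.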